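`C[N+:5](C)([CH2:8][CH3:1])[CH-:7]C1CC1`

On the left of the drawing, C7 is a carbanion carbon with a cyclopropyl ring on it, and it is bonded directly to the positively charged nitrogen N5, which also carries two methyl groups and the ethyl group made up of C8 and C1. The step as drawn is `C[N+:5](C)([CH2:8][CH3:1])[CH-:7]C1CC1>>[CH2:1]=[CH2:8].C[N:5](C)[CH2:7]C1CC1`. As drawn, from left to right, this step is an alpha',beta elimination of a free ammonium ylide over five centres, the ylide carbon taking the beta hydrogen, giving an alkene and a tertiary amine.

The left side is one molecule, `[CH3:1][CH2:8][N+:5](C)(C)[CH-:7]C1CC1`, with a positive formal charge on N5 and a negative one on C7, and H1 is one of the hydrogens on C1, the methyl end of the ethyl group. The right side has two molecules: the alkene `[CH2:1]=[CH2:8]`, made of C1 and C8, and the amine `C[N:5](C)[CH2:7]C1CC1`, which holds N5 and C7. Neither product carries a formal charge. The new bond is H1-C7, and C7 bears two hydrogens on the product side where it bore one on the reactant side. H1-C1 breaks, and C8-N5 breaks as well, which takes the two-carbon unit off the nitrogen. The C1-C8 bond rises to a double bond.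

Throughout this class one molecule becomes two; a reaction energy here is the product side's energy less the reactant side's, taken between the separate, relaxed molecules of the two sides; the geometries, the harmonic frequencies and the energies all come from one level, B3LYP-D3(BJ)/def2-SVP in the gas phase; each species counts as an ideal gas at 1 atm, 298.15 K. The correction of this step is -14.6 kcal/mol: its reaction energy is -37.1 kcal/mol in electronic energy and -51.7 kcal/mol in free energy. One molecule ends as two, so vibration has turned into free motion: the entropy term alone comes to -12.4 kcal/mol; beside the entropy term stands -2.2 kcal/mol of zero-point energy and thermal enthalpy. Over all 8,144 computed steps in which one molecule becomes two, whatever their class, none larger than 24 non-hydrogen atoms, the corrections have their median at -15.1 kcal/mol; -17.1 kcal/mol to -13.3 kcal/mol holds four in five; without a class to go by, the estimate is the electronic reaction energy less 15.1 kcal/mol, give or take 2.0 kcal/mol. That margin comes from the steps counted, most of which lose a small molecule, and does not hold for every class: many steps that split a molecule take off about 18 kcal/mol. -14.8 kcal/mol is the median correction of 34 counted steps of this one class; four in five of them lie from -15.4 kcal/mol to -14.6 kcal/mol; this step's own correction lies at the upper end of that range. For a further step of the class: take 14.8 kcal/mol off its electronic reaction energy to obtain the one in free energy; margin 0.6 kcal/mol (how far that range reaches from its median); neither margin says how accurate a reaction energy is at this level: each measures the spread of the correction. The coarser rule, worked on this step, gives -52.2 kcal/mol where the calculation has -51.7 kcal/mol: 0.5 kcal/mol apart, inside the coarser rule's margin of 2.0 kcal/mol. By the class's median, -37.1 kcal/mol less 14.8 kcal/mol, the estimate for this step is -51.9 kcal/mol: a gap of 0.2 kcal/mol to the computed -51.7 kcal/mol, inside the class's margin of 0.6 kcal/mol; on this step the class's rule is the closer of the two.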